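Bonds to sort out in `CO[C:9](OC)=[C:1]=O.C[C:5]#[CH:7]>>CO[C:9]1(OC)[C:1](=O)[CH:7]=[C:5]1C`: C9-C5 and C1-C7 are the ones to make, and no pair of atoms comes apart. As drawn, from left to right, this step is a [2+2] cycloaddition of a ketene with an alkyne to a cyclobutenone. The left-hand molecule is the ketene, a chain of C9, C1 and an oxygen, with double bonds from C9 to C1 and from C1 to that oxygen. Two methoxy groups sit on C9, each joined through its oxygen. Its partner is propyne, a three-carbon alkyne with the triple bond between C7 and C5. C7 is the terminal carbon and carries one hydrogen; C5 carries a methyl group. The right-hand side is a single molecule, a cyclobutenone with a four-membered all-carbon ring. C9-C1 drops to a single bond. C7-C5 drops to a double bond, and it is the one carbon-carbon double bond in the product. C9 now has four single bonds: to two oxygens, to C1 and to C5. C1 now has single bonds to C9 and C7 and stays the carbonyl carbon. A reaction energy is the difference between the separate, relaxed molecules of the two sides; only the level of the energy changes: the geometries are those of B3LYP-D3(BJ)/def2-SVP; the comparison is of electronic energies in the gas phase. This step's reaction energy is -61.2 kcal/mol at B3LYP-D3(BJ)/def2-SVP and -54.5 kcal/mol at B3LYP-D3(BJ)/def2-TZVP; the shift is +6.7 kcal/mol. In this class, with 76 steps counted, the median shift is +7.1 kcal/mol, with eight of ten between +5.9 kcal/mol and +8.0 kcal/mol; this step is among those counted and lies inside that span. As to a further step of the class, the estimate of the reaction energy at B3LYP-D3(BJ)/def2-TZVP is the value at B3LYP-D3(BJ)/def2-SVP plus 7.1 kcal/mol, allowing 1.2 kcal/mol, as far as that span reaches from the median; such a margin covers the move from one level to the other and says nothing of the error left at the second. On this step: -61.2 kcal/mol plus 7.1 kcal/mol gives -54.1 kcal/mol; at B3LYP-D3(BJ)/def2-TZVP the calculation gives -54.5 kcal/mol, a gap of 0.4 kcal/mol, inside the margin.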